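On seeing `C1CC[S:8]CC1.COC[CH2:2][Br:7]>>COC[CH2:2][S+:8]1CCCCC1.[Br-:7]`, the forecaster thought of sulfur attacking C2 from the back and bromide departing on the opposite side. The step drawn here, read from left to right, is a bimolecular alkylation of a sulfide by an alkyl halide to a sulfonium salt. Partner A is `C1CC[S:8]CC1`, which bears S8, and partner B is `COC[CH2:2][Br:7]`, which bears C2 and Br7. S8 stands in a six-membered ring between two methylene groups. C2 is a methylene carbon that carries Br7, and the carbon next to it bears a methoxy group. S8-C2 forms and C2-Br7 breaks in this step.

How high should the climb be? The forecaster reasoned that charge would separate along the path and that a polar medium would stabilise it. The forecaster argued that the oxygen would offer no direct assistance from its place two bonds away from C2. It reasoned that the inductive pull of that oxygen should raise the barrier a little above that of a plain alkyl bromide. The sulfur in the ring was thought to be a moderately good nucleophile, and bromide was thought to be a good leaving group. The forecaster weighed these points and fixed on one figure for the barrier.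

What should the saddle point look like? The forecaster pictured a trigonal bipyramid at C2 with S8 and Br7 on opposite sides. The forecaster reasoned that the leaving group must be substantially displaced before sulfonium character is established. It concluded that the transition state would be central. It guessed one and the same stretched length for S8-C2 and for C2-Br7.

The height comes first. Barriers are counted from the complex of the two partners; unless something else is named they are given in electronic energy, in a conductor-like polarizable continuum model of acetonitrile, at ωB97M-V/def2-TZVP//B3LYP-D3(BJ)/ma-def2-SVP (with p functions on hydrogen); the geometries were optimised in that medium too. In the calculation, keeping the structures of the saddle point and of the minima on both sides as B3LYP-D3(BJ)/ma-def2-SVP (with p functions on hydrogen) gave them, the barrier in electronic energy above the complex of the two partners in a conductor-like polarizable continuum model of acetonitrile is 17.1 kcal/mol at B3LYP-D3(BJ)/ma-def2-SVP (with p functions on hydrogen), 16.6 kcal/mol at B3LYP-D3(BJ)/def2-TZVP, 21.8 kcal/mol at M06-2X/def2-TZVP, 19.4 kcal/mol at PBE0-D3(BJ)/def2-TZVP and 22.6 kcal/mol at ωB97M-V/def2-TZVP. The blind forecast of 20.0 kcal/mol for the barrier in electronic energy above the complex of the two partners at ωB97M-V/def2-TZVP//B3LYP-D3(BJ)/ma-def2-SVP (with p functions on hydrogen) in a conductor-like polarizable continuum model of acetonitrile was 2.6 kcal/mol too low. The step closes with a reaction energy of -10.6 kcal/mol in electronic energy between the minima at the two ends of the path at ωB97M-V/def2-TZVP//B3LYP-D3(BJ)/ma-def2-SVP (with p functions on hydrogen) in a conductor-like polarizable continuum model of acetonitrile.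

Which pair of frontier orbitals lies closest? The gap from the HOMO of partner A to the LUMO of partner B at B3LYP-D3(BJ)/ma-def2-SVP (with p functions on hydrogen), 5.6 eV, is smaller than the gap from the HOMO of partner B to the LUMO of partner A at B3LYP-D3(BJ)/ma-def2-SVP (with p functions on hydrogen), 7.8 eV.

Now the geometry of the saddle point itself, one bond at a time. The optimised structure has a single imaginary frequency of 394i cm-1. The path has a single stage. For the incoming sulfur, the calculation places an S8-C2 distance of 2.53 Å at the transition state. The forecast of 2.45 Å for S8-C2 was 0.08 Å too short, which counts as a hit. The sulfonium salt then carries an S8-C2 distance of 1.83 Å at the product end of the path. The bond to bromine starts from a C2-Br7 distance of 1.99 Å at the reactant end of the path, and the saddle point has a C2-Br7 distance of 2.53 Å at the transition state. The forecast of 2.45 Å for C2-Br7 was 0.08 Å too short, which counts as a hit. The three reacting atoms stand at an angle S8-C2-Br7 of 161° at the transition state.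

What happens to the electrons on the way to the saddle point? By bond order is meant the Wiberg bond order in the IAO basis, by charge the IAO charge, at B3LYP-D3(BJ)/ma-def2-SVP (with p functions on hydrogen). For Br7 the calculation has a charge of -0.14 e on Br7 at the reactant end of the path and a charge of -0.63 e on Br7 at the transition state. S8 carries a charge of 0.00 e on S8 at the reactant end of the path and a charge of 0.22 e on S8 at the transition state. Between the two molecules, partner A has given up 0.30 e of charge at the transition state, and partner B has taken up 0.30 e of charge at the transition state.

How far have the two bonds come at that point? The saddle point carries a bond order of 0.36 for S8-C2 at the transition state and a bond order of 0.46 for C2-Br7. Measured against the two ends of the path, S8-C2 has made 37% of its change in bond order, and C2-Br7 has made 53% of its change in bond order. The two forming and breaking bonds have made 45% of their change in bond order on average, and the structure has a synchronicity of 0.82 at the transition state. The blind forecast that the transition state would be central holds: this is a central transition state.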